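`[CH:6]#[N+:2][NH-:4].C[C:3]([N+](=O)[O-])=[CH2:7]`

Two bonds have to be made, C6-C3 and N4-C7, and as drawn nothing has to be broken outright. C6-N2 drops to a double bond and C3-C7 drops to a single bond, while N2-N4 is drawn as a single bond on both sides of the arrow.

The atoms involved sit in `[CH:6]#[N+:2][NH-:4]` and `C[C:3]([N+](=O)[O-])=[CH2:7]`. In the first of these, C6 carries one hydrogen and is triply bonded to N2, which bears a formal positive charge. N4 carries one hydrogen and a formal negative charge. In the second, C3 holds a methyl group and a nitro group and is doubly bonded to the methylene end, C7. None of the bonds to the methyl or the nitro group stands among those that change.

The new bonds join C6 to C3 and N4 to C7, so a ring closes. The drawn product `C[C@:3]1([N+](=O)[O-])[CH:6]=[N:2][NH:4][CH2:7]1` has a five-membered ring made up of C3, C6, N2, N4 and C7. In that ring N2 sits between C6 and N4, and C7 sits between N4 and C3, with the methyl and nitro groups both on C3.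

The step drawn here, read from left to right, is a 1,3-dipolar cycloaddition of a nitrile imine to an alkene.

That leaves several things open. How high is the climb, where along the path does the transition state lie, and does the path pass through one stage or several? And where does each new bond reach the midpoint of its change?

Energies are given in electronic energy at B3LYP-D3(BJ)/def2-SVP in the gas phase, unless something else is named, and a barrier is counted from the complex of the two partners. Bond orders are Wiberg bond orders in the IAO basis and charges are IAO charges. What there is to look at in the molecule are the two gaps that have to close, one between C6 and C3 and one between N4 and C7. 3% into the stretch of the path in which the bonds change, the electronic energy at B3LYP-D3(BJ)/def2-SVP in the gas phase stands at 4.6 kcal/mol above the complex of the two partners; C6-C3 is 2.76 Å long (bond order 0.05), N4-C7 is 2.60 Å long (0.07).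

Where, then, is the top of the climb, and how high is it? The transition state comes at 37% of the stretch of the path in which the bonds change. The calculation places there a 9.5 kcal/mol barrier in electronic energy above the complex of the two partners at B3LYP-D3(BJ)/def2-SVP in the gas phase. Right beside it stands a 10.4 kcal/mol barrier in electronic energy above the complex of the two partners at ωB97M-V/def2-TZVP//B3LYP-D3(BJ)/def2-SVP in the gas phase. Judged by how far the bond changes have come, the transition state is early.

Is there a second top or a stop between the two ends? The path runs in one stage.

Where does each of the two new bonds reach the midpoint of its change? C6-C3 reaches half of its change at 58% of the stretch of the path in which the bonds change, and N4-C7 reaches half of its change at 52% of that stretch.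

Past the transition state, the same two gaps are what to look at again, now on the far side of the barrier. 73% into the stretch of the path in which the bonds change, the electronic energy at B3LYP-D3(BJ)/def2-SVP in the gas phase stands at 12.2 kcal/mol below the complex of the two partners; C6-C3 is 1.94 Å long (bond order 0.69), N4-C7 is 1.87 Å long (0.76). At 73% of that stretch the path is not yet at its end: the energy there lies 41.1 kcal/mol above the minimum at the product end of the path. The step as a whole carries a reaction energy of -53.3 kcal/mol in electronic energy between the minima at the two ends of the path at B3LYP-D3(BJ)/def2-SVP in the gas phase.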